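The reactant end of the path holds two partners, each with its bonds as drawn. The azide `C=C[N:5]=[N+:4]=[N-:8]` is a chain of three nitrogens, N5, N4 and N8. N5 carries a vinyl group, N4 bears the formal positive charge and N8 the formal negative charge. The alkyne `c1coc([C:6]#[CH:9])c1` has a triple bond between C6 and C9. C6 carries a furan ring, and C9 carries a hydrogen.

The reaction as drawn joins them: `C=C[N:5]=[N+:4]=[N-:8].c1coc([C:6]#[CH:9])c1>>C=C[n:5]1[n:4][n:8][cH:9][c:6]1-c1ccco1`. Reading the two sides against each other, N5 ends up bonded to C6 and N8 to C9. Two bonds form, N5-C6 and N8-C9. The product holds a five-membered ring of three nitrogens and two carbons. The vinyl group stays on N5 and the furan ring stays on C6, so the two substituents stand on neighbouring ring atoms. C9 keeps its hydrogen. The step drawn here, read from left to right, is a 1,3-dipolar cycloaddition of an azide to an alkyne.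

What is open lies between these two ends: the distances on the way, the place of the transition state, and the height of the climb.

From here on the path itself is the subject. The level is B3LYP-D3(BJ)/def2-SVP in the gas phase, the energies are given in electronic energy and a barrier is counted from the complex of the two partners, unless something else is named. By bond order is meant the Wiberg bond order in the IAO basis. How far apart are the atoms N5 and C6, and the atoms N8 and C9, near the start of the stretch in which the bonds change? The point at 1% of the stretch of the path in which the bonds change has an electronic energy at B3LYP-D3(BJ)/def2-SVP in the gas phase of 11.6 kcal/mol above the complex of the two partners, with 2.50 Å for N5-C6 (bond order 0.06), 2.51 Å for N8-C9 (0.07).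

Where on that stretch does the transition state lie? 30% of the stretch of the path in which the bonds change lies before the transition state.

How high does it stand? The calculation gives a barrier of 18.2 kcal/mol at B3LYP-D3(BJ)/def2-SVP in the gas phase, in electronic energy, above the complex of the two partners. Right beside it stands a barrier of 23.8 kcal/mol at ωB97M-V/def2-TZVP//B3LYP-D3(BJ)/def2-SVP in the gas phase, in electronic energy, above the complex of the two partners.

How far have the two forming bonds come at that saddle point? At the transition state the two forming bonds stand, on average, at 22% of their change in bond order; under 40% counts as early and over 60% as late, so it is early; the per cent of the stretch measures something else, the place on the way. The path runs in one stage.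

The atoms to look at next are again N5, C6, N8 and C9. What lengths and bond orders do N5-C6 and N8-C9 have further along the stretch? The point at 75% of the stretch of the path in which the bonds change has an electronic energy at B3LYP-D3(BJ)/def2-SVP in the gas phase of 19.7 kcal/mol below the complex of the two partners, with 1.83 Å for N5-C6 (bond order 0.83), 1.47 Å for N8-C9 (1.13). At 75% of that stretch the path is not yet at its end: the energy there lies 46.6 kcal/mol above the minimum at the product end of the path. For the whole step the calculation finds a reaction energy of -66.3 kcal/mol at B3LYP-D3(BJ)/def2-SVP in the gas phase, in electronic energy, between the minima at the two ends of the path.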